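A: The structures: `CO[C:2](=[CH2:1])[O:4][CH2:8]/[CH:9]=[CH:7]/c1cc(F)cc(F)c1>>CO[C:2]([CH2:1][C@@H:7](c1cc(F)cc(F)c1)[CH:9]=[CH2:8])=[O:4]`. The forecaster pictured a six-membered cyclic transition state linking C1, C2, O4, C8, C9 and C7. As drawn, from left to right, this step is a Claisen-type [3,3]-sigmatropic rearrangement of an allyl vinyl or allyl aryl ether, sulfide or amine.

B: Which bonds change as drawn?

A: C1-C7 forms and O4-C8 breaks. C1-C2 drops to a single bond, and so does C9-C7. C2-O4 rises to a double bond, and C8-C9 rises to a double bond. The product carries an ester group at C2 and a terminal alkene at C8-C9.

B: And the substituents?

A: C2 bears a methoxy group besides O4, and C7 bears a difluorophenyl ring.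

B: What was the methoxy group meant to do?

A: The forecaster reasoned that it should make O4-C8 easier to break. The forecaster expected a stretched O4-C8 bond and a C1-C7 bond only partly made.

B: And the ring on C7?

A: The forecaster argued that the ring should stabilize any radical or cationic character on the allyl fragment and that this would favour a long forming bond.

B: What height did that suggest for the barrier?

A: The forecaster assumed that the boat path would suffer eclipsing repulsions and that it would lie above the chair alternative. A barrier somewhat above a typical chair value for an alkoxy-activated system was expected.

B: And the look of the transition state?

A: The forecaster concluded that a strongly exothermic step should reach a central transition state.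

B: Now the calculation. Start with the forming bond.

A: The optimised saddle point has its six reacting atoms in a boat ring. The path ends with C1-C7 at 1.56 Å at the product end of the path, and the saddle point has C1-C7 at 2.58 Å at the transition state. The forecast of 2.35 Å for C1-C7 turned out 0.23 Å too short.

B: And the bond that breaks?

A: The reactant has O4-C8 at 1.44 Å at the reactant end of the path, and the saddle point has O4-C8 at 1.91 Å at the transition state. The forecast of 2.05 Å for O4-C8 turned out 0.14 Å too long, which counts as a hit.

B: What does the saddle point offer beyond distances?

A: The charges are IAO charges and the bond orders are of Wiberg's kind, in the IAO basis, at B3LYP-D3(BJ)/def2-SVP. The two drawn changes appear there as C1-C7 with a bond order of 0.21 at the transition state and O4-C8 with a bond order of 0.44. The ring also holds C2-O4 with a bond order of 1.33 and C8-C9 with a bond order of 1.36. Beside these stand C1-C2 with a bond order of 1.50 and C9-C7 with a bond order of 1.52.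

B: Put those on a scale for the two drawn bonds.

A: C1-C7 stands at 22% of its change in bond order, and O4-C8 stands at 52% of its change in bond order. The two forming and breaking bonds have made 37% of their change in bond order on average. The blind forecast that the transition state would be central does not hold: the transition state is early.

B: Which bond is in front?

A: O4-C8 is further along than C1-C7 at the transition state. Along the path C1-C7 lags behind O4-C8, and the path has a single stage.

B: What happens to the charges on the ring atoms?

A: At the oxygen the values run from -0.38 e on O4 at the reactant end of the path to -0.45 e on O4 at the transition state. Its carbon partner goes from -0.03 e on C8 at the reactant end of the path to -0.12 e on C8 at the transition state. At the other end of the ring the values run from -0.40 e on C1 at the reactant end of the path to -0.37 e on C1 at the transition state. The aryl-bearing carbon goes from -0.12 e on C7 at the reactant end of the path to -0.07 e on C7 at the transition state.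

B: That leaves the energies.

A: In this part, what follows is electronic energy at ωB97M-V/def2-TZVP on geometries from B3LYP-D3(BJ)/def2-SVP in the gas phase, with each barrier counted from the reactant at its lowest located minimum, wherever nothing else is named. Between the two ends of the step lies a -32.0 kcal/mol reaction energy at ωB97M-V/def2-TZVP//B3LYP-D3(BJ)/def2-SVP in the gas phase, in electronic energy, between the reactant and the product, each at its lowest located minimum.

B: And the climb to the saddle point?

A: The climb comes out as a barrier of 26.4 kcal/mol at ωB97M-V/def2-TZVP//B3LYP-D3(BJ)/def2-SVP in the gas phase, in electronic energy, above the reactant at its lowest located minimum. The blind forecast of 26.0 kcal/mol for the barrier in electronic energy above the reactant at its lowest located minimum at ωB97M-V/def2-TZVP//B3LYP-D3(BJ)/def2-SVP in the gas phase turned out 0.4 kcal/mol too low, which counts as a hit.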